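`CO[C:8]1=[CH:5][CH:3]=[CH:4]CC1.C[C:6]#[C:7]C#N`

Are C8-C7 and C4-C6 the bonds to be made here, and which bonds have to be broken: `CO[C:8]1=[CH:5][CH:3]=[CH:4]CC1.C[C:6]#[C:7]C#N>>CO[C@:8]12CC[C@H:4]([CH:3]=[CH:5]1)[C:6](C)=[C:7]2C#N`?

As drawn, from left to right, this step is a Diels-Alder reaction with an alkyne as the dienophile.

Yes, two bonds form, C8-C7 and C4-C6, and each joins a carbon of one molecule to a carbon of the other. No single bond breaks; the other changes are changes of bond order. C8-C5 drops to a single bond, and so does C3-C4. C5-C3 rises to a double bond. C7-C6, a triple bond on the left, is a double bond on the right.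

On the left stand two molecules. One is a cyclohexadiene: a ring of six carbons with C8, C5, C3 and C4 in a row and two methylene groups linking C4 back to C8. The other is the alkyne, with C6 and C7 as its triple-bonded carbons. On the right stands one bicyclic molecule. C8 and C4 are its bridgeheads, joined by three bridges: the two methylene groups, the pair C5 and C3, and the pair C7 and C6. Each reacting atom carries something of its own. C8 bears a methoxy group and C4 a hydrogen. C7 bears a cyano group and C6 a methyl group.

Each reaction energy is taken between the separate, relaxed molecules of the two sides; all energies are electronic energies in the gas phase; both levels are run on one set of geometries, from B3LYP-D3(BJ)/def2-SVP.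

The reaction energy of this step is -43.3 kcal/mol at B3LYP-D3(BJ)/def2-SVP, -37.4 kcal/mol at B3LYP-D3(BJ)/def2-TZVP: the reaction energy shifts by +5.9 kcal/mol.

In this class, with 121 steps counted, the shift has its median at +5.7 kcal/mol; +4.9 kcal/mol to +8.3 kcal/mol holds eight of ten; this step is among those counted and lies inside that span.

Given a further step of the class, add 5.7 kcal/mol to its reaction energy at B3LYP-D3(BJ)/def2-SVP to estimate the one at B3LYP-D3(BJ)/def2-TZVP, give or take 2.6 kcal/mol (how far the span above reaches from its median); what the margin covers is the shift's spread among the counted steps, not the error of either level.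

On this step: -43.3 kcal/mol plus 5.7 kcal/mol gives -37.6 kcal/mol; the value computed at B3LYP-D3(BJ)/def2-TZVP is -37.4 kcal/mol; 0.2 kcal/mol apart, inside the margin.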